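What can I read off this step from its structures alone?

Start with the groups on the reacting atoms, which the drawing gives directly: `C/[N+:1]([O-:2])=[CH:9]/c1ccc(F)cc1.N#C[C:6]#[C:3]C#N>>C[N:1]1[O:2][C:3](C#N)=[C:6](C#N)[C@@H:9]1c1ccc(F)cc1`.

As drawn, from left to right, this step is a 1,3-dipolar cycloaddition of a nitrone to an alkyne.

On the left stand two molecules. The nitrone is an open chain of C9, N1 and O2. N1 carries a methyl group and the positive formal charge, and it is double-bonded to C9. O2 is bonded to N1 alone and bears the negative formal charge. C9 carries one hydrogen and a phenyl ring, and that ring has a fluorine para to its link with C9. The alkyne has a triple bond between C3 and C6, each of which carries one cyano group and no hydrogen.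

On the right stands a single molecule, built on a five-membered ring whose members are N1, O2, C3, C6 and C9. Two bonds are new, C9-C6 and O2-C3, and they join the two ends of the nitrone chain to the two alkyne carbons. No bond is gone outright: each pair of atoms bonded on the left is still bonded on the right. C9-N1 drops to a single bond. C6-C3, a triple bond on the left, is a double bond on the right, and each of its carbons carries its cyano group. N1 and O2 bear no formal charge in the product. C9 has four different neighbours there, namely hydrogen, the fluorine-bearing phenyl ring, N1 and C6, and the product is drawn as one of its two mirror forms.

All energies are electronic energies in the gas phase; one set of geometries, optimised at B3LYP-D3(BJ)/def2-SVP, serves both levels; reaction energies are differences between the separate, relaxed molecules of the two sides.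

At B3LYP/def2-SVP this step's reaction energy is -34.0 kcal/mol; at B3LYP-D3(BJ)/def2-SVP it is -41.9 kcal/mol; the shift is -7.9 kcal/mol.

For this class (416 counted steps), shifts run from -8.7 kcal/mol to -5.4 kcal/mol in eight cases of ten, with a median of -6.9 kcal/mol; this step, one of those counted, lies inside that span.

As to a further step of the class, take 6.9 kcal/mol off the value at B3LYP/def2-SVP, and the result estimates its reaction energy at B3LYP-D3(BJ)/def2-SVP; the margin is 1.8 kcal/mol, as far as that span reaches from the median; that margin is on the change of level alone.

This step by the rule: -34.0 kcal/mol less 6.9 kcal/mol comes to -40.9 kcal/mol; the value computed at B3LYP-D3(BJ)/def2-SVP is -41.9 kcal/mol, 1.0 kcal/mol away, inside the margin.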